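Which bonds change in `[H]/N=[CH:1]/[C:8](N)=O.C[C:7](N)=[O:6]>>[H]/N=[CH:1]/[C:7](C)(N)[O:6][C:8](N)=O`, how high is the barrier, and how much does it depend on the calculation?

C7-C1 and O6-C8 have to form, C8-C1 has to break, and C7-O6 drops to a single bond. The bonds that change in this step: a carbon-carbon bond forms, a carbon-oxygen bond forms, a carbon-carbon bond breaks and a carbon-oxygen double bond becomes a single bond; the members of its class, steps that start from two molecules, drawn from a public data set and recomputed here, share this pattern. In the steps of one class the same bonds change and the same ones share an atom; the members have at most 10 non-hydrogen atoms.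

Let us look at what sits on those atoms. One molecule, `[H]/N=[CH:1]/[C:8](N)=O`, has a backbone of two carbons. C1 is an imine carbon: it carries one hydrogen and a double bond to a nitrogen that bears a hydrogen of its own. Its neighbour C8 is an amide carbon, with an amino group and a carbonyl oxygen. The other molecule, `C[C:7](N)=[O:6]`, is acetamide. Its carbonyl carbon C7 carries a methyl group and an amino group, and O6 is its carbonyl oxygen. At the saddle point the reacting atoms C1, C7, O6 and C8 form a ring of four atoms. New in the product, `[H]/N=[CH:1]/[C:7](C)(N)[O:6][C:8](N)=O`, are the links C7-C1 and O6-C8: C7 now bears the methyl group, the amino group, O6 and C1; the imine carbon C1 bears C7 in place of C8; and C8, with its amino group and its remaining carbonyl oxygen, has become the carbon of a carbamate group attached through O6.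

Counted from the separated molecules: electronic energies, gas phase, geometries from B3LYP-D3(BJ)/def2-SVP throughout. From B3LYP-D3(BJ)/def2-SVP to ωB97M-V/def2-TZVP this step's barrier goes from 67.7 kcal/mol to 70.7 kcal/mol: by +3.0 kcal/mol. The class's own record, 73 steps computed alike: a median move of +3.8 kcal/mol, eight of ten from +2.1 kcal/mol to +5.8 kcal/mol: this step lies inside that span. The barrier at ωB97M-V/def2-TZVP of a next step computed alike is estimated by its barrier at B3LYP-D3(BJ)/def2-SVP with the class's median added, give or take 2.0 kcal/mol: the sum lay that near in eight of ten or more of the steps counted. If nothing is added, this step's barrier at B3LYP-D3(BJ)/def2-SVP is 3.0 kcal/mol off the one at ωB97M-V/def2-TZVP; adding the median gives 71.5 kcal/mol and leaves 0.8 kcal/mol: within the allowance. This step belongs to the 73 steps counted.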